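What has to change in `C/[N+:5]([CH2-:3])=[CH:8]/C#N.CN(C)[CH:9]=[CH2:4]>>CN(C)[C@@H:9]1[CH2:3][N:5](C)[C@@H:8](C#N)[CH2:4]1`, and how far does its barrier depend on the kind of calculation?

The bonds to make are C8-C4 and C3-C9, and the double bonds C4-C9 and N5-C8 drop to single bonds. The step drawn here, read from left to right, is a 1,3-dipolar cycloaddition of an azomethine ylide to an alkene. Look at the ylide on its own, `C/[N+:5]([CH2-:3])=[CH:8]/C#N`. Its centre is N5, which carries a formal positive charge and three substituents: a methyl group, the methylene end C3 and the carbon C8. C3 carries two hydrogens and the formal negative charge. C8 is joined to N5 by a double bond as drawn, and it carries one hydrogen and the cyano group.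

Now the alkene, `CN(C)[CH:9]=[CH2:4]`. C9 carries one hydrogen and the dimethylamino group, and C4 is the methylene end, with two hydrogens. The new bonds pair the atoms crosswise: C3 of the ylide goes to C9, the alkene carbon with the dimethylamino group, and C8, the carbon with the cyano group, goes to C4. No atom leaves either molecule, and every atom of both ends up in the one product.

That product, `CN(C)[C@H:9]1[CH2:4][C@H:8](C#N)[N:5](C)[CH2:3]1`, holds a saturated ring of five atoms, C9, C3, N5, C8 and C4. N5 is now a neutral amine nitrogen with its methyl group, and the formal charges are gone. C8 and C9 are stereocentres as drawn, each bearing one hydrogen and its original group.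

Counted from the separated molecules: electronic energies, gas phase, geometries from B3LYP-D3(BJ)/def2-SVP throughout. The transition state computed for this step is the endo one. 6.1 kcal/mol at B3LYP-D3(BJ)/def2-SVP, 10.1 kcal/mol at ωB97M-V/def2-TZVP: this step's barrier moves by +4.0 kcal/mol between the two. Eight of ten of the 61 steps of its class computed alike show a move between +2.9 kcal/mol and +4.7 kcal/mol, with a median of +3.5 kcal/mol: this step lies inside that span. The barrier at B3LYP-D3(BJ)/def2-SVP with the class's median added came within 1.2 kcal/mol of the barrier at ωB97M-V/def2-TZVP in eight of ten or more of these steps: allow for as much on a next step of the class. On this step itself 6.1 kcal/mol with the median added gives 9.6 kcal/mol, 0.5 kcal/mol from the 10.1 kcal/mol at ωB97M-V/def2-TZVP: within that allowance; taken as it is, the barrier at B3LYP-D3(BJ)/def2-SVP misses that at ωB97M-V/def2-TZVP by 4.0 kcal/mol; this step is one of the 61 steps counted.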